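Which groups sit on or next to the reacting atoms of `CC(=O)/[CH:9]=[N+:1](\C)[CH2-:5].C[Se][CH:3]=[CH2:2]>>C[Se][C@@H:3]1[CH2:5][N:1](C)[C@H:9](C(C)=O)[CH2:2]1`? C9 bears an acetyl group, joined through its carbonyl carbon, and one hydrogen. N1 bears a methyl group and stands between C9 and C5. C5 is a methylene end, with two hydrogens and no further substituent. C3 bears a methylselanyl group, joined through selenium, and one hydrogen. C2 is a methylene end as well, with two hydrogens.

The step drawn here, read from left to right, is a 1,3-dipolar cycloaddition of an azomethine ylide to an alkene.

What does each partner bring? The ylide `[CH2-:5]/[N+:1](C)=[CH:9]/C(C)=O` brings a chain of three atoms: C9, N1 and C5. As drawn, N1 carries a positive formal charge and a double bond to C9, while C5 carries a negative formal charge. The alkene `[CH2:2]=[CH:3][Se]C` brings two carbons, C2 and C3, joined by its double bond, with selenium attached at C3.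

Which atoms meet? C9-C2 forms, linking the acetyl-bearing carbon of the ylide to the methylene end of the alkene. C5-C3 forms, linking the methylene end of the ylide to the selenium-bearing carbon of the alkene. Two bonds form in this one step, and C2-C3 and N1-C9 each drop to a single bond.

What structure comes out? The product `C[Se][C@H:3]1[CH2:2][C@@H:9](C(C)=O)[N:1](C)[CH2:5]1` is a saturated five-membered ring with one nitrogen in it. Going round from N1, the ring atoms are C9, C2, C3 and C5, and then N1 again. N1 and C5 carry no formal charge in this structure.

Where do the groups end up? The acetyl group stays on C9, the methylselanyl group stays on C3, and the methyl group stays on N1. C2 now stands between the two carbons that bear groups, and C5 stands between C3 and N1. The product is drawn with two stereocentres, at C3 and at C9.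

What shape does the transition state of this step take? It is endo, with the acetyl carbonyl group s-cis to the N1-C9 double bond.

A bond's progress is the share made of its change in Wiberg bond order from end to end of the path; the energies, electronic, in the gas phase, at B3LYP-D3(BJ)/def2-SVP, count from the complex of the two partners. The barrier comes to 4.7 kcal/mol, the reaction energy to -43.5 kcal/mol. At the saddle point C9-C2 measures 2.38 Å (bond order 0.29) and C5-C3 measures 2.33 Å (bond order 0.31).

At the saddle point the two forming bonds have come 28% of their way on the mean; its class, 258 steps computed alike, has a median of 27%, with eight of ten from 20% to 30%: this step lies inside that span. Up to a reaction energy of -43.0 kcal/mol, their median, these steps make up the more downhill half, with saddle points at a median of 26%; the other half at 27%: within a point of each other: in this class the two halves do not part; this step is of the more downhill half. From class to class: of the 87 classes computed alike, the third whose median reaction energies are the most downhill (-107.9 kcal/mol to -31.5 kcal/mol) has its classes' saddle points at a median of 27%, the middle third 39%, the third at the uphill end (-9.5 kcal/mol to +39.7 kcal/mol) 51%; this step's class, at -43.0 kcal/mol, is of the first third; for related steps textbooks know this direction, the more downhill the earlier the saddle point, as the Hammond postulate. On a next step of this step's class allow for 7 points to either side of the class's median: eight of ten or more of its steps lie within that. For steps of this kind the more reliable ωB97M-V/def2-TZVP puts the reaction energy about 9 kcal/mol lower than B3LYP-D3(BJ)/def2-SVP does, which would make it about -52 kcal/mol for this step. At ωB97M-V/def2-TZVP the median reaction energy for this step's class would be about -52 kcal/mol in place of -43.0 kcal/mol.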